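`C[C:5](C)=[S+:1][O-:4].c1coc([C:2]2=[CH:3]CCC2)n1`

Two methyl groups sit on C5 of `C[C:5](C)=[S+:1][O-:4]`, and S1 links C5 to O4. In `c1coc([C:2]2=[CH:3]CCC2)n1` an oxazolyl group sits on C2, the ring double bond runs from C2 to C3, and C3 carries one hydrogen. The step as drawn is `C[C:5](C)=[S+:1][O-:4].c1coc([C:2]2=[CH:3]CCC2)n1>>C[C:5]1(C)[S:1][O:4][C@:2]2(c3ncco3)CCC[C@H:3]12`.

As drawn, from left to right, this step is a 1,3-dipolar cycloaddition of a sulfine (a thiocarbonyl oxide) to an alkene.

C5-C3 and O4-C2 are the new bonds, and a ring of five atoms closes. C3-C2 drops to a single bond, and C5-S1 drops to a single bond as well.

How high should the climb be? The forecaster reasoned that the oxazolyl group could delocalize positive charge at C2. It expected the alkene to act as a nucleophile through C3 toward C5. That polarization should lower the barrier. The forecaster thought the two methyl groups on C5 would work against it. Lost conjugation between the oxazolyl group and the alkene should also cost a little.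

How far down should the step lead? The forecaster reasoned that a new carbon-carbon bond and a new carbon-oxygen bond should more than repay the alkene pi bond and the weak carbon-sulfur pi bond. It expected the new quaternary centre at C2 and the weak sulfur-oxygen single bond to offset part of that gain.

What does the climb come to? Energies are given in electronic energy at ωB97M-V/def2-TZVP//B3LYP-D3(BJ)/def2-SVP in the gas phase, unless something else is named, and a barrier is counted from the separated molecules. The calculation finds a 21.3 kcal/mol barrier in electronic energy above the separated molecules at ωB97M-V/def2-TZVP//B3LYP-D3(BJ)/def2-SVP in the gas phase. The blind forecast of 19.0 kcal/mol for the barrier in electronic energy above the separated molecules at ωB97M-V/def2-TZVP//B3LYP-D3(BJ)/def2-SVP in the gas phase was 2.3 kcal/mol too low.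

Does the starting point change the figure? The two partners also form a complex, and from that zero the computed climb is a 27.1 kcal/mol barrier in electronic energy above the complex of the two partners at ωB97M-V/def2-TZVP//B3LYP-D3(BJ)/def2-SVP in the gas phase.

How much does the method matter on unchanged structures? On the geometries optimised at B3LYP-D3(BJ)/def2-SVP, the saddle point's and those of the minima on both sides, the barrier in electronic energy above the separated molecules in the gas phase comes to 9.1 kcal/mol at B3LYP-D3(BJ)/def2-SVP, 15.5 kcal/mol at M06-2X/6-311+G(d,p), 9.2 kcal/mol at PBE0-D3(BJ)/def2-SVP, 23.8 kcal/mol at ωB97X-D/def2-TZVP and 21.3 kcal/mol at ωB97M-V/def2-TZVP. Starting from the geometry's own level, in electronic energy in the gas phase, the change from B3LYP-D3(BJ)/def2-SVP to M06-2X/6-311+G(d,p)//B3LYP-D3(BJ)/def2-SVP raises the barrier, counted from the separated molecules, by 6.4 kcal/mol. Next, in electronic energy in the gas phase, the change from B3LYP-D3(BJ)/def2-SVP to PBE0-D3(BJ)/def2-SVP//B3LYP-D3(BJ)/def2-SVP moves the barrier, counted from the separated molecules, by 0.1 kcal/mol, which counts as about the same. Finally, in electronic energy in the gas phase, the change from B3LYP-D3(BJ)/def2-SVP to ωB97X-D/def2-TZVP//B3LYP-D3(BJ)/def2-SVP raises the barrier, counted from the separated molecules, by 14.7 kcal/mol.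

Solvent comes last. With the first of two solvents, going from the gas phase to a conductor-like polarizable continuum model of toluene at B3LYP-D3(BJ)/def2-SVP, in electronic energy, raises the barrier, counted from the separated molecules, by 1.1 kcal/mol, and going from the gas phase to the SMD (solvation model based on density) continuum model of toluene at B3LYP-D3(BJ)/def2-SVP, in electronic energy, raises the barrier, counted from the separated molecules, by 2.4 kcal/mol. With the second, going from the gas phase to a conductor-like polarizable continuum model of acetonitrile at B3LYP-D3(BJ)/def2-SVP, in electronic energy, raises the barrier, counted from the separated molecules, by 2.1 kcal/mol, and going from the gas phase to the SMD (solvation model based on density) continuum model of acetonitrile at B3LYP-D3(BJ)/def2-SVP, in electronic energy, raises the barrier, counted from the separated molecules, by 2.7 kcal/mol.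

Where does the step lead? The path closes on a reaction energy of -23.3 kcal/mol in electronic energy between the minima at the two ends of the path at ωB97M-V/def2-TZVP//B3LYP-D3(BJ)/def2-SVP in the gas phase. Its two ends also carry a reaction energy of -25.1 kcal/mol in electronic energy between the minima at the two ends of the path at B3LYP-D3(BJ)/def2-SVP in the gas phase. The two sides show a reaction energy of -30.5 kcal/mol in electronic energy between the separate, relaxed molecules of the two sides at ωB97M-V/def2-TZVP//B3LYP-D3(BJ)/def2-SVP in the gas phase. The blind forecast of -30.0 kcal/mol for the reaction energy in electronic energy between the separate, relaxed molecules of the two sides at ωB97M-V/def2-TZVP//B3LYP-D3(BJ)/def2-SVP in the gas phase was 0.5 kcal/mol too high, which counts as a hit.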